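`N[c:1]1[nH][cH:5][c:6]([CH3:2])[cH:4]1`

Two bonds have to change hands before anything else can be said: C2-H2 breaks and C4-H2 forms. In `N[c:1]1[nH][cH:5][c:6]([CH3:2])[cH:4]1` the hydrogen H2 belongs to the methyl carbon C2, which hangs on the ring carbon C6, and C4 is the ring neighbour of C6. In `N[C+:1]1N[CH-:5][C:6](=[CH2:2])[CH2:4]1` the same hydrogen stands on C4, and C2-C6 rises to a double bond. The drawn product also carries a formal positive charge on C1 and a formal negative charge on C5. At the saddle point the reacting atoms form a ring of four atoms: C2, H2, C4 and C6.

What has to be known before a barrier can be quoted? The geometries, for one: the saddle point and the minima on both sides of it were optimised at B3LYP-D3(BJ)/def2-SVP, and every other level is a single point on those geometries. The convention, for another: unless something else is named, an energy here is an electronic energy at B3LYP-D3(BJ)/def2-SVP in the gas phase, and a barrier is counted from the minimum at the reactant end of the path.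

How high does H2 have to climb on its way from C2 to C4, and how far does the answer depend on who is asked? At the geometry's own level the calculation gives a barrier of 100.2 kcal/mol in electronic energy above the minimum at the reactant end of the path at B3LYP-D3(BJ)/def2-SVP in the gas phase. Asked of the same functional without its correction term, the calculation gives a barrier of 100.6 kcal/mol in electronic energy above the minimum at the reactant end of the path at B3LYP/def2-SVP//B3LYP-D3(BJ)/def2-SVP in the gas phase. Asked of the other functional with its own basis set, it gives a barrier of 103.2 kcal/mol in electronic energy above the minimum at the reactant end of the path at M06-2X/def2-TZVP//B3LYP-D3(BJ)/def2-SVP in the gas phase.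

What lies at the other end of the path? The geometry's own level yields a reaction energy of 51.4 kcal/mol in electronic energy between the minima at the two ends of the path at B3LYP-D3(BJ)/def2-SVP in the gas phase. Next comes a reaction energy of 51.7 kcal/mol in electronic energy between the minima at the two ends of the path at B3LYP/def2-SVP//B3LYP-D3(BJ)/def2-SVP in the gas phase. The third level gives a reaction energy of 56.1 kcal/mol in electronic energy between the minima at the two ends of the path at M06-2X/def2-TZVP//B3LYP-D3(BJ)/def2-SVP in the gas phase.

How much, then, does the barrier move against the geometry's own level? As the calculation has it, going from B3LYP-D3(BJ)/def2-SVP to B3LYP/def2-SVP//B3LYP-D3(BJ)/def2-SVP, in electronic energy in the gas phase, moves the barrier, counted from the minimum at the reactant end of the path, by 0.4 kcal/mol, which counts as about the same. For the other functional, going from B3LYP-D3(BJ)/def2-SVP to M06-2X/def2-TZVP//B3LYP-D3(BJ)/def2-SVP, in electronic energy in the gas phase, raises the barrier, counted from the minimum at the reactant end of the path, by 3.0 kcal/mol.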